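I read the drawing before anything else: `CC/[CH:7]=[N+:8](/C)[O-:6].CC[C:5](C)=[CH2:1]>>CC[C@@H:7]1[N:8](C)[O:6][C@:5](C)(CC)[CH2:1]1`. C7 carries an ethyl group and one hydrogen, and it is doubly bonded to N8. N8 carries a methyl group and O6. N8 has a formal plus charge, and O6 has a formal minus charge. On the alkene, C5 carries a methyl group and an ethyl group. C1 is a terminal methylene, doubly bonded to C5. Two bonds form: C7-C1 and O6-C5. C7-N8 drops to a single bond, and so does C1-C5. The product ring has five atoms: C7, N8, O6, C5 and C1. As drawn, from left to right, this step is a 1,3-dipolar cycloaddition of a nitrone to an alkene.

Now I ask how hard this should be. The forecaster reasoned that simple alkyl groups would bring no electronic push or pull. It reasoned that such a pairing would not be fast. Then I ask what the step should release. The forecaster reasoned that two pi bonds would be traded for two sigma bonds. It judged that the new ring and the substituted C5 would eat part of the gain. It expected a clearly negative reaction energy all the same.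

I need an energy now. Unless something else is named, barriers are counted from the separated molecules and given in electronic energy, in the gas phase, at ωB97M-V/def2-TZVP//B3LYP-D3(BJ)/def2-SVP. For this saddle point I get a barrier of 15.5 kcal/mol above the separated molecules, in electronic energy at ωB97M-V/def2-TZVP//B3LYP-D3(BJ)/def2-SVP in the gas phase. The blind forecast of 17.0 kcal/mol for the barrier in electronic energy above the separated molecules at ωB97M-V/def2-TZVP//B3LYP-D3(BJ)/def2-SVP in the gas phase was 1.5 kcal/mol too high, which counts as a hit.

Where do I start counting? I have two zeros to choose from: the separated molecules and the complex of the two partners. I look at the gap between them on the geometry's own level. Counted from the complex of the two partners the barrier in electronic energy at B3LYP-D3(BJ)/def2-SVP in the gas phase is 7.7 kcal/mol higher than counted from the separated molecules. One caution: in a basis of this size each partner borrows the other's basis functions once the two are close, which lowers the complex and the transition state by a few kcal/mol against the separated molecules (basis-set superposition). I go on and note a barrier of 20.8 kcal/mol above the complex of the two partners, in electronic energy at ωB97M-V/def2-TZVP//B3LYP-D3(BJ)/def2-SVP in the gas phase.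

Next I keep the geometries and swap the method. On the geometries optimised at B3LYP-D3(BJ)/def2-SVP, the saddle point's and those of the minima on both sides, the barrier in electronic energy above the separated molecules in the gas phase comes to 9.8 kcal/mol at B3LYP-D3(BJ)/def2-SVP, 9.3 kcal/mol at B3LYP-D3(BJ)/6-31G(d), 12.3 kcal/mol at ωB97X-D/def2-SVP and 15.5 kcal/mol at ωB97M-V/def2-TZVP. I set two of these against the geometry's own level. From B3LYP-D3(BJ)/def2-SVP to B3LYP-D3(BJ)/6-31G(d)//B3LYP-D3(BJ)/def2-SVP the barrier, counted from the separated molecules, moves by 0.5 kcal/mol: the two values count as about the same; both barriers are in electronic energy in the gas phase. From B3LYP-D3(BJ)/def2-SVP to ωB97X-D/def2-SVP//B3LYP-D3(BJ)/def2-SVP the barrier, counted from the separated molecules, rises by 2.5 kcal/mol; both barriers are in electronic energy in the gas phase.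

Last comes the medium. The barrier, counted from the separated molecules, rises by 3.1 kcal/mol on the way from the gas phase into a conductor-like polarizable continuum model of acetonitrile, at B3LYP-D3(BJ)/def2-SVP, in electronic energy. The barrier, counted from the separated molecules, rises by 3.1 kcal/mol on the way from the gas phase into the SMD (solvation model based on density) continuum model of acetonitrile, at B3LYP-D3(BJ)/def2-SVP, in electronic energy. I move on to the second solvent, again with both models. The barrier, counted from the separated molecules, rises by 1.7 kcal/mol on the way from the gas phase into a conductor-like polarizable continuum model of toluene, at B3LYP-D3(BJ)/def2-SVP, in electronic energy. The barrier, counted from the separated molecules, rises by 2.3 kcal/mol on the way from the gas phase into the SMD (solvation model based on density) continuum model of toluene, at B3LYP-D3(BJ)/def2-SVP, in electronic energy.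

That leaves the place where the step leads. I write down a reaction energy of -27.5 kcal/mol between the minima at the two ends of the path, in electronic energy at ωB97M-V/def2-TZVP//B3LYP-D3(BJ)/def2-SVP in the gas phase. I add a reaction energy of -21.4 kcal/mol between the minima at the two ends of the path, in electronic energy at B3LYP-D3(BJ)/def2-SVP in the gas phase. I finish with a reaction energy of -32.9 kcal/mol between the separate, relaxed molecules of the two sides, in electronic energy at ωB97M-V/def2-TZVP//B3LYP-D3(BJ)/def2-SVP in the gas phase. The blind forecast of -27.0 kcal/mol for the reaction energy in electronic energy between the separate, relaxed molecules of the two sides at ωB97M-V/def2-TZVP//B3LYP-D3(BJ)/def2-SVP in the gas phase was 5.9 kcal/mol too high.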